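Let us stand at the reactant end of the path and look at what is on the board: `N#Cc1ccc([N:6]2[CH2:1][C:8]2(C#N)C#N)cc1`. The molecule holds a three-membered ring. Its corners are N6, C1 and C8. C1 is a methylene carbon with two hydrogens. C8 bears two cyano groups. N6 carries the third substituent, a benzene ring with a cyano group para to the nitrogen. Nothing in this drawing has a formal charge.

Now we write the other side next to it: `N#Cc1ccc([N+:6](=[CH2:1])[C-:8](C#N)C#N)cc1`. As drawn, from left to right, this step is a ring opening of an aziridine to an azomethine ylide.

Let us go round the atoms and compare the two drawings. On the left, N6 has three single bonds, to C1, to C8 and to the benzene ring. On the right it has the same three neighbours, with a double bond to C1 and a formal positive charge. On the left, C8 has four neighbours: N6, C1 and the two cyano carbons. On the right it has three, and it holds a formal negative charge. C1 keeps N6 and its two hydrogens and parts from C8. The cyano groups and the benzene ring are drawn alike on both sides. Two entries go on our list of changes. C8-C1 breaks. N6-C1 gains double-bond character.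

We fix our terms next. What follows is electronic energy at B3LYP-D3(BJ)/def2-SVP in the gas phase wherever nothing else is named, with each barrier counted from the minimum at the reactant end of the path. Charges are IAO charges and bond orders are Wiberg bond orders in the IAO basis.

That leaves us a few questions for the path. How high is the top? Where along the path does the transition state lie? Where does the ring bond C8-C1 pass the middle of its change? And does the path break into stages?

We start walking. Our eyes go to the ring bond C8-C1, its length and its bond order, with the energy written beside them. 3% into the stretch of the path in which the bonds change, the electronic energy at B3LYP-D3(BJ)/def2-SVP in the gas phase stands at 8.9 kcal/mol above the minimum at the reactant end of the path; C8-C1 is 1.60 Å long (bond order 0.86).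

Now we run a finger along the path to the top. Where is it? The transition state comes at 64% of the stretch of the path in which the bonds change. Judged by how far the bond changes have come, the transition state is central. How high does it stand? The calculation gives a barrier of 25.1 kcal/mol in electronic energy above the minimum at the reactant end of the path at B3LYP-D3(BJ)/def2-SVP in the gas phase. Beside it we write a barrier of 33.4 kcal/mol in electronic energy above the minimum at the reactant end of the path at ωB97M-V/def2-TZVP//B3LYP-D3(BJ)/def2-SVP in the gas phase.

What about the ring bond itself? C8-C1 reaches half of its change at 57% of the stretch of the path in which the bonds change. And the stages? The path has a single stage.

Past the top, we look once more at the ring bond C8-C1 and at the energy there. 76% into the stretch of the path in which the bonds change, the electronic energy at B3LYP-D3(BJ)/def2-SVP in the gas phase stands at 24.4 kcal/mol above the minimum at the reactant end of the path; C8-C1 is 2.09 Å long (bond order 0.42). At 76% of that stretch the path is not yet at its end: the energy there lies 23.6 kcal/mol above the minimum at the product end of the path. The step carries a 0.8 kcal/mol reaction energy in electronic energy between the minima at the two ends of the path at B3LYP-D3(BJ)/def2-SVP in the gas phase. With the geometries unchanged, a better level, ωB97M-V/def2-TZVP, gives this step a reaction energy of +8.8 kcal/mol.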